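`CO[C:1]1=[C:6](C)[C@@H:2]2[CH:10]=[C:8](C)[C@H:7]1[O:11][C:9]2=O`

Start with the two bonds to watch, C2-C9 and C7-O11, in `CO[C:1]1=[C:6](C)[C@@H:2]2[CH:10]=[C:8](C)[C@H:7]1[O:11][C:9]2=O>>CO[c:1]1[cH:7][c:8](C)[cH:10][cH:2][c:6]1C.O=[C:9]=[O:11]`. As drawn, from left to right, this step is a retro-Diels-Alder loss of carbon dioxide from the bicyclic adduct of a 2-pyrone and an alkyne. The reactant, `CO[C:1]1=[C:6](C)[C@@H:2]2[CH:10]=[C:8](C)[C@H:7]1[O:11][C:9]2=O`, holds a six-membered carbon ring spanned by an ester bridge of one oxygen and one carbonyl carbon. C2 and C7 are the bridgehead carbons, each with one hydrogen; C2 is bonded to the carbonyl carbon C9, and C7 to the ester oxygen O11. The other four ring carbons carry the two drawn double bonds, C6-C1 and C10-C8. C1 bears a methoxy group, C6 and C8 bear a methyl group each, and C10 bears a hydrogen. The product side has two molecules. One is `CO[c:1]1[cH:7][c:8](C)[cH:10][cH:2][c:6]1C`, a benzene ring made of the six ring carbons. The other is carbon dioxide, `O=[C:9]=[O:11]`, made of C9, O11 and the carbonyl oxygen of the bridge. Bonds C2-C9 and C7-O11 break, and no new pair of atoms is joined. O11-C9 rises to a double bond. In the ring, C2-C6, C2-C10, C7-C1 and C8-C7 gain double-bond character, while C6-C1 and C10-C8 become bonds of the benzene ring. Electronic energies in the gas phase are used throughout; both levels are run on one set of geometries, from B3LYP-D3(BJ)/def2-SVP; a reaction energy is the difference between the separate, relaxed molecules of the two sides. This step's reaction energy is -47.9 kcal/mol at B3LYP-D3(BJ)/def2-SVP and -44.1 kcal/mol at ωB97M-V/def2-TZVP, a shift of +3.8 kcal/mol. Over 367 counted steps of this class, the shift has its median at +3.6 kcal/mol; +3.0 kcal/mol to +4.4 kcal/mol holds eight of ten; this step is among those counted and lies inside that span. With a further step of this class in hand, the reaction energy at ωB97M-V/def2-TZVP is estimated as the one at B3LYP-D3(BJ)/def2-SVP plus 3.6 kcal/mol, with a margin of 0.8 kcal/mol (how far that span reaches from its median); such a margin covers the move from one level to the other and says nothing of the error left at the second. This step by the rule: -47.9 kcal/mol plus 3.6 kcal/mol comes to -44.3 kcal/mol, where ωB97M-V/def2-TZVP gives -44.1 kcal/mol; the two values lie 0.2 kcal/mol apart, inside the margin.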